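`[H]/N=C1/C[C:7](=O)[N:9]1/[CH:2]=[N:5]/[H]>>[H]/N=C1/C[C:7](=O)[NH:5][CH:2]=[N:9]1`

On the way to the transition state, is it the ring nitrogen of the four-membered lactam whose charge changes most?

The starting molecule `[H]/N=C1/C[C:7](=O)[N:9]1/[CH:2]=[N:5]/[H]` is a four-membered lactam ring with an imine group on one ring carbon and a formimidoyl group on the ring nitrogen. The outcome `[H]/N=C1/C[C:7](=O)[NH:5][CH:2]=[N:9]1` is a six-membered ring that still holds the carbonyl group and the outer imine group. N5-C7 forms and C7-N9 breaks, and the reacting atoms form a ring of four atoms at the transition state.

The IAO charges on the labelled atoms, at B3LYP-D3(BJ)/def2-SVP, in e, each at the reactant end of the path, at the transition state and at the product end: C7 0.45, 0.46, 0.44; N9 -0.19, -0.44, -0.34; C2 0.12, 0.19, 0.13; N5 -0.42, -0.39, -0.32.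

N9 is the ring nitrogen of the lactam, bonded to the carbonyl carbon C7, to the formimidoyl carbon C2 and to the ring carbon that bears the imine group. In the calculation, on the way to the transition state N9 has become more negative by 0.25 e: the largest such shift among the labelled atoms. Summed without regard to sign, the charge on the labelled atoms is larger at the transition state than at either end of the path.

Bond by bond, the Wiberg order (IAO basis, at B3LYP-D3(BJ)/def2-SVP) at the reactant end of the path, the transition state, the product end: N5-C7 0.02, 0.42, 1.09; C7-N9 1.01, 0.41, 0.02; C2-N9 1.07, 1.23, 1.74; N5-C2 1.91, 1.71, 1.15.

C7-N9 is the amide bond inside the small ring, and N5-C7 joins the terminal nitrogen of the formimidoyl group to the carbonyl carbon. The computed orders show that of the bonds that form or break, C7-N9, which breaks, has come furthest at the transition state, 60% of its change in bond order, and N5-C7, which forms, least, 38%. C7-N9 makes up 53% of the stretching of the two forming and breaking bonds in the transition state's imaginary mode (481i cm-1): the largest share. Added up over the changing bonds that end at one atom, the Wiberg orders at the reactant end of the path, at the transition state and at the product end come to: N9 (C7-N9 and C2-N9): 2.08, 1.64, 1.76, lowest at the transition state.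

For this move of the carbonyl carbon C7 from one nitrogen to the other, the calculation gives a barrier in electronic energy above the minimum at the reactant end of the path at ωB97M-V/def2-TZVP//B3LYP-D3(BJ)/def2-SVP in the gas phase that comes to 47.6 kcal/mol.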